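`c1coc(/[CH:5]=[CH:6]/[CH:3]=[CH2:4])c1.c1coc([CH:1]=[O:2])n1`

On the aldehyde `[O:2]=[CH:1]c1ncco1`, the carbonyl carbon C1 carries an oxazole ring, joined through the ring carbon that stands between oxygen and nitrogen. The same aldehyde serves in both reactions. The diene end C5 carries the group that varies: a 2-furyl group in `[CH2:4]=[CH:3]/[CH:6]=[CH:5]/c1ccco1` and a fluoro group in `[CH2:4]=[CH:3]/[CH:6]=[CH:5]/F`. The other diene end, C4, is a methylene end, and C5 is an atom that gains a bond. The two reactions are `c1coc(/[CH:5]=[CH:6]/[CH:3]=[CH2:4])c1.c1coc([CH:1]=[O:2])n1>>c1coc([C@@H:5]2[CH:6]=[CH:3][CH2:4][C@@H:1](c3ncco3)[O:2]2)c1` and `F/[CH:5]=[CH:6]/[CH:3]=[CH2:4].c1coc([CH:1]=[O:2])n1>>F[C@@H:5]1[CH:6]=[CH:3][CH2:4][C@@H:1](c2ncco2)[O:2]1`. The new bonds are C4-C1 and C5-O2; C3-C6 rises to a double bond, and C4-C3, C6-C5 and C1-O2 each drop to a single bond. Each member is followed along its exo path, where the reacting atoms form a ring of six.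

From the structures one would expect a pairing in which the aldehyde is the electron-poor partner. The forecaster reasoned that C5 would carry a developing positive charge and that its group would largely decide the barrier. The forecaster judged that the 2-furyl group should donate strongly into the diene and spread that charge. The forecaster thought that fluorine would be a weak activator and would pull density out of the diene. The forecaster expected the 2-furyl member to have the lower barrier and guessed a definite size for the gap.

Unless something else is named, barriers are counted from the separated molecules and given in electronic energy, in the gas phase, at ωB97M-V/def2-TZVP//B3LYP-D3(BJ)/def2-SVP. The blind forecast that the 2-furyl member would have the lower barrier does not hold: the barrier in electronic energy above the separated molecules at ωB97M-V/def2-TZVP//B3LYP-D3(BJ)/def2-SVP in the gas phase for the 2-furyl member, 22.2 kcal/mol, is higher than that for the fluoro member, 20.5 kcal/mol. On the size of the gap, the blind forecast of 3.0 kcal/mol for the gap by which the 2-furyl member would lie below the other, both barriers taken in electronic energy above the separated molecules at ωB97M-V/def2-TZVP//B3LYP-D3(BJ)/def2-SVP in the gas phase, came out 4.7 kcal/mol too large. With fluoro in place of the 2-furyl group on C5, the barrier in electronic energy above the separated molecules at ωB97M-V/def2-TZVP//B3LYP-D3(BJ)/def2-SVP in the gas phase of the fluoro member lies 1.7 kcal/mol below that of the 2-furyl member.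

By bond order is meant the Wiberg bond order in the IAO basis, by charge the IAO charge, at B3LYP-D3(BJ)/def2-SVP. C5 is the varied carbon, and its forming bond is C5-O2: C5-O2 at the transition state of the fluoro member, 1.96 Å, is shorter than that bond at the transition state of the 2-furyl member, 2.02 Å. At the other end of the diene the forming bond is C4-C1: C4-C1 at the transition state of the 2-furyl member, 2.03 Å, is shorter than that bond at the transition state of the fluoro member, 2.14 Å. On C5 itself, the charge on C5 at the transition state of the fluoro member, 0.31 e, is more positive than that at the transition state of the 2-furyl member, 0.00 e. Among the remaining reacting atoms, the two members are about the same in the charge on C4, the charge on C1 and the charge on O2, all at the transition state. Placed along the path, the transition state of the 2-furyl member is central, and the transition state of the fluoro member is early. Closing the ring ends the step, and the reaction energy in electronic energy between the separate, relaxed molecules of the two sides at ωB97M-V/def2-TZVP//B3LYP-D3(BJ)/def2-SVP in the gas phase for the fluoro member, -37.1 kcal/mol, is lower than that for the 2-furyl member, -24.8 kcal/mol. Beside the barriers named so far stands a second pair: the barrier in electronic energy above the separated molecules at B3LYP-D3(BJ)/def2-SVP in the gas phase for the 2-furyl member, 18.4 kcal/mol, is higher than that for the fluoro member, 15.9 kcal/mol. Does the C4-C1 distance at the transition state go with the barrier in this pair? In this pair the lower barrier in electronic energy above the separated molecules at ωB97M-V/def2-TZVP//B3LYP-D3(BJ)/def2-SVP in the gas phase goes with the longer C4-C1 distance at the transition state.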